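Start with the groups on the reacting atoms. The first molecule, `C/[N+:4]([CH2-:8])=[CH:6]/[C:1](C)=O`, carries a methyl group on N4, a bare methylene end at C8 and, on C6, an acetyl group whose carbonyl carbon is C1. The second molecule, `CO[C:9](C)=[CH2:2]`, has a bare methylene end at C2, while C9 bears a methoxy group and a methyl group. So the two ends of each molecule differ from one another.

Joined, the two molecules give this step: `C/[N+:4]([CH2-:8])=[CH:6]/[C:1](C)=O.CO[C:9](C)=[CH2:2]>>CO[C@@:9]1(C)[CH2:8][N:4](C)[C@@H:6]([C:1](C)=O)[CH2:2]1`.

The step drawn here, read from left to right, is a 1,3-dipolar cycloaddition of an azomethine ylide to an alkene.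

Two bonds form, C6-C2 and C8-C9. C2-C9 and N4-C6 each drop to a single bond. A five-membered ring closes through C2, C6, N4, C8 and C9, and it keeps the methoxy and methyl groups on C9 and the acetyl group on C6.

The saddle point between these two sides was optimised at B3LYP-D3(BJ)/def2-SVP in gas phase, as were the minima on both sides, and its shape is endo, with the acetyl carbonyl group s-cis to the reacting N4-C6 double bond. Every other level here is a single point on those geometries. How high is the barrier at each level, and what does each change of level do to it? Unless the sentence names something else, read every energy as electronic energy at B3LYP-D3(BJ)/def2-SVP in the gas phase and every barrier as measured from the separated molecules.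

The shifts come first, each counted from the geometry's own level. Begin with the other level on the same basis set: in electronic energy in the gas phase, the change from B3LYP-D3(BJ)/def2-SVP to B3LYP/def2-SVP//B3LYP-D3(BJ)/def2-SVP raises the barrier, counted from the separated molecules, by 11.0 kcal/mol. Next, functional and basis set change at once: in electronic energy in the gas phase, the change from B3LYP-D3(BJ)/def2-SVP to M06-2X/def2-TZVP//B3LYP-D3(BJ)/def2-SVP raises the barrier, counted from the separated molecules, by 5.5 kcal/mol. A further functional on that basis set gives this: in electronic energy in the gas phase, the change from B3LYP-D3(BJ)/def2-SVP to PBE0-D3(BJ)/def2-TZVP//B3LYP-D3(BJ)/def2-SVP raises the barrier, counted from the separated molecules, by 2.7 kcal/mol. The last two levels share one functional and differ in basis set. In electronic energy in the gas phase, the change from B3LYP-D3(BJ)/def2-SVP to ωB97X-D/6-311+G(d,p)//B3LYP-D3(BJ)/def2-SVP raises the barrier, counted from the separated molecules, by 4.2 kcal/mol. In electronic energy in the gas phase, the change from B3LYP-D3(BJ)/def2-SVP to ωB97X-D/def2-TZVP//B3LYP-D3(BJ)/def2-SVP raises the barrier, counted from the separated molecules, by 6.3 kcal/mol.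

What, then, are the barriers themselves, level by level? With the saddle point and the minima on both sides kept as optimised at B3LYP-D3(BJ)/def2-SVP, the barrier in electronic energy above the separated molecules in the gas phase comes to 7.7 kcal/mol at B3LYP-D3(BJ)/def2-SVP, 18.7 kcal/mol at B3LYP/def2-SVP, 13.2 kcal/mol at M06-2X/def2-TZVP, 10.4 kcal/mol at PBE0-D3(BJ)/def2-TZVP, 11.9 kcal/mol at ωB97X-D/6-311+G(d,p) and 14.0 kcal/mol at ωB97X-D/def2-TZVP.

Now the reaction energies, with the product `CO[C@]1(C)C[C@H](C(C)=O)N(C)C1` on one side and the two separate molecules on the other. At the geometry's own level the calculation puts the step at a reaction energy of -46.2 kcal/mol at B3LYP-D3(BJ)/def2-SVP in the gas phase, in electronic energy, between the separate, relaxed molecules of the two sides, and the other level on that basis set gives a reaction energy of -36.0 kcal/mol at B3LYP/def2-SVP//B3LYP-D3(BJ)/def2-SVP in the gas phase, in electronic energy, between the separate, relaxed molecules of the two sides. The next two levels give a reaction energy of -47.0 kcal/mol at M06-2X/def2-TZVP//B3LYP-D3(BJ)/def2-SVP in the gas phase, in electronic energy, between the separate, relaxed molecules of the two sides and a reaction energy of -48.1 kcal/mol at PBE0-D3(BJ)/def2-TZVP//B3LYP-D3(BJ)/def2-SVP in the gas phase, in electronic energy, between the separate, relaxed molecules of the two sides. The final pair, sharing one functional, comes to a reaction energy of -51.4 kcal/mol at ωB97X-D/6-311+G(d,p)//B3LYP-D3(BJ)/def2-SVP in the gas phase, in electronic energy, between the separate, relaxed molecules of the two sides and a reaction energy of -48.6 kcal/mol at ωB97X-D/def2-TZVP//B3LYP-D3(BJ)/def2-SVP in the gas phase, in electronic energy, between the separate, relaxed molecules of the two sides. Endo and exo go by the alkene's methyl group here, and not by its ether group.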